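In `N#CC[C:7](CC#N)=[O+:5][O-:2].CC[OH:8]>>CC[O:8][C:7](CC#N)(CC#N)[O:5][OH:2]`, C7-O8 and O2-H8 have to be made and O8-H8 has to be broken. As drawn, from left to right, this step is an addition of the O-H bond of a single water or alcohol molecule across a carbonyl oxide, computed in the gas phase.

What are the two molecules on the left? In the carbonyl oxide, C7 has three neighbours: O5 and two methylene carbons, each of which carries a cyano group. C7 is double-bonded to O5, which bears a formal positive charge. O5 is joined to the terminal O2, which bears a formal negative charge. The alcohol is ethanol, with an ethyl group and H8 on O8.

What stands on the right? There is one molecule, with no formal charge on any atom. C7 has four neighbours: the two methylene carbons, O5 and O8. O8 links C7 to the ethyl group, and O5 links C7 to O2, which ends in H8. The same carbon therefore bears an ethoxy group and a hydroperoxy group.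

What becomes of the atoms at the reacting bonds? H8 passes from O8 to O2, the atom with the formal negative charge on the left. C7-O5 drops to a single bond.

By reaction energy is meant the difference between the separate, relaxed molecules of the two sides; one set of geometries, optimised at B3LYP-D3(BJ)/def2-SVP, serves both levels; the energies are electronic, in the gas phase. This step's reaction energy reads -56.1 kcal/mol at M06-2X/def2-TZVP and -54.6 kcal/mol at ωB97M-V/def2-TZVP: a shift of +1.5 kcal/mol. For this class (124 counted steps), shifts run from +0.6 kcal/mol to +2.2 kcal/mol in eight cases of ten, with a median of +1.6 kcal/mol; this step is among those counted and lies inside that span. Given a further step of the class, add 1.6 kcal/mol to the value at M06-2X/def2-TZVP, and the result estimates that step's reaction energy at ωB97M-V/def2-TZVP, with a margin of 1.0 kcal/mol, that span's farthest reach from its median; it is the shift's spread that the margin measures: how near either level comes to the true value is another matter; a margin of more than half the median (1.0 kcal/mol on 1.6 kcal/mol) leaves the sign of the shift settled in eight cases of ten and its size open between +0.6 kcal/mol and +2.2 kcal/mol: what carries over is which way, not how far. Worked on this step, -56.1 kcal/mol plus 1.6 kcal/mol makes -54.5 kcal/mol; the calculation at ωB97M-V/def2-TZVP has -54.6 kcal/mol; the difference, 0.1 kcal/mol, is inside the margin; taken over unchanged, the value at M06-2X/def2-TZVP would lie 1.5 kcal/mol from the one at ωB97M-V/def2-TZVP.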